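Which bonds have to be made and broken is read from the drawn step `C[CH:7]=[O:8].C[C:4](C)=[CH:5]N>>C[C@@H:7]1[O:8][C@H:5](N)[C:4]1(C)C`. The class of this step gathers steps that start from two molecules, drawn from a public data set and recomputed alike, in each of which, as here, a carbon-carbon bond forms, a carbon-oxygen bond forms, a carbon-carbon double bond becomes a single bond and a carbon-oxygen double bond becomes a single bond. For the class it counts which bonds change and which of them share an atom, nothing else in the molecules; no member has more than 10 non-hydrogen atoms. Two bonds form, C4-C7 and C5-O8, and none breaks outright; C4-C5 drops to a single bond and C7-O8 drops to a single bond. The carbonyl partner `C[CH:7]=[O:8]` is acetaldehyde: C7 is the carbonyl carbon and bears a methyl group and a hydrogen, and O8 is the carbonyl oxygen. The other partner `C[C:4](C)=[CH:5]N` is an enamine whose double bond joins C4 to C5. C4 bears two methyl groups, and C5 bears a primary amino group and a hydrogen. C4-C7 forms between the dimethyl-substituted alkene carbon and the carbonyl carbon, and C5-O8 forms between the amino-bearing alkene carbon and the carbonyl oxygen. At the saddle point, C4, C5, O8 and C7 form a ring of four atoms. The product `C[C@@H:7]1[O:8][C@H:5](N)[C:4]1(C)C` is an oxetane, a saturated ring of four atoms that holds one oxygen. In it C5 bears the amino group, a hydrogen and the ring oxygen, C7 bears the methyl group, a hydrogen and the ring oxygen, and C4 is a quaternary carbon with four carbon neighbours. C5 and C7 are stereocentres as drawn. On geometries from B3LYP-D3(BJ)/def2-SVP throughout: electronic energies in the gas phase, with barriers from the separated molecules. This step's barrier reads 31.3 kcal/mol at B3LYP-D3(BJ)/def2-SVP and 30.7 kcal/mol at ωB97M-V/def2-TZVP, a move by -0.6 kcal/mol. Of its class 193 steps are computed alike: for them that move has a median of +1.0 kcal/mol, and eight of ten lie between -0.5 kcal/mol and +3.1 kcal/mol: this step lies under the lower end of that span. A median move of +1.0 kcal/mol is less than the scatter around it: the allowance counts for more than the median; the barrier at ωB97M-V/def2-TZVP of a next step computed alike is estimated by its barrier at B3LYP-D3(BJ)/def2-SVP with the class's median added, give or take 2.1 kcal/mol: eight of ten or more of the counted steps lay inside. Taken as it is, this step's barrier at B3LYP-D3(BJ)/def2-SVP misses the one at ωB97M-V/def2-TZVP by 0.6 kcal/mol; the sum with the median, 32.3 kcal/mol, is 1.6 kcal/mol off, within the allowance; for this one step adding the median widens the miss; the allowance is the greater distance from the median to an end of the span, so a step past the end nearer the median may still lie within it. This step is itself among the 193 steps counted.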